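`C=[CH:4]C.O=[CH:5][NH:7]O`

A methyl group and a methylene end sit on C4, while an oxygen and a nitrogen carrying a hydroxyl group sit on C5, in this reaction as drawn: `C=[CH:4]C.O=[CH:5][NH:7]O>>C=[C:4](C)[CH:5]=O.O[NH2:7]`. What changes in this step is this: a carbon-carbon bond forms, a hydrogen-nitrogen bond forms, a carbon-hydrogen bond breaks and a carbon-nitrogen bond breaks; the class of this step holds steps that start from two molecules, taken from a public data set and computed anew, that share one pattern of such changes with it. The sorting looks at the changing bonds and at which of them share an atom, at nothing beyond in the molecules; the members hold up to 10 non-hydrogen atoms. The alkene is propene, `C=[CH:4]C`. C4 is its middle carbon, joined by a double bond to the methylene end and by single bonds to the methyl group and to H4. The other molecule is a formamide with a hydroxyl group on its nitrogen, `O=[CH:5][NH:7]O`. C5 is its formyl carbon, double-bonded to oxygen and carrying one hydrogen of its own, and N7 is joined to C5, to a hydrogen and to the hydroxyl oxygen. Each molecule gives up one bond: C4-H4 breaks in propene and N7-C5 breaks in the formamide. In the same step C4-C5 forms and H4-N7 forms. At the saddle point C4, C5, N7 and H4 make up a ring of four atoms. C4-C5 is the new bond in methacrolein, `C=[C:4](C)[CH:5]=O`, where C4 now bears the formyl group in place of H4. H4-N7 is the new bond in hydroxylamine, `O[NH2:7]`, where N7 now bears the former H4 in place of C5. In this class two molecules meet at the saddle point; its barriers here are measured from the separated molecules, at B3LYP-D3(BJ)/def2-SVP, gas phase, on that level's own geometries and harmonic frequencies. To the electronic barrier is added the change in zero-point energy, the energy that a molecule's vibrations keep even at absolute zero. This step has an electronic barrier of 62.5 kcal/mol; with zero-point energy it stands at 61.4 kcal/mol: a correction of -1.1 kcal/mol. -1.6 kcal/mol is the median correction over 130 of the class's steps, and -2.6 kcal/mol to -0.4 kcal/mol holds four in five of them; the step told here lies inside that range. An estimate for a further step of the class: its electronic barrier with 1.6 kcal/mol taken off, give or take 1.2 kcal/mol; at least four counted steps in five bear that out. For this step the median correction gives 60.9 kcal/mol, the computed barrier 61.4 kcal/mol: a gap of 0.5 kcal/mol, inside the margin.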